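Can you take me through this step, `CC[C:8](=[CH2:7])[CH2:6][O:9][C:5](SC)=[S:3]>>CC[C:8]([CH2:7][S:3][C:5](SC)=[O:9])=[CH2:6]`, and tell me what the calculation makes of it?

Start with the bonds that have to be made and broken: S3-C7 forms and O9-C6 breaks. As drawn, from left to right, this step is a [3,3] rearrangement of an O-allylic thiono compound to the S-allylic thiolo compound, drawn as one step.

Now take each side in turn. The reactant is `[CH2:7]=[C:8](CC)[CH2:6][O:9][C:5](=[S:3])SC`. In it, the terminal methylene carbon C7 is joined by a double bond to C8. C8 carries an ethyl group and is also bonded to C6, a second methylene carbon. C6 holds O9, and O9 is bonded to C5. C5 carries a methylsulfanyl group and is joined by a double bond to S3. C6 and C7 each carry two hydrogens.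

The product is `[CH2:6]=[C:8](CC)[CH2:7][S:3][C:5](=[O:9])SC`, an isomer of the reactant, and in it S3 stands between C7 and C5. On this side C5-O9 rises to a double bond, and S3-C5 drops to a single bond. C6-C8 rises to a double bond, and C8-C7 drops to a single bond. C6 is now the terminal methylene carbon. C5 is a carbonyl carbon bearing two sulfur atoms, S3 and the sulfur of the methylsulfanyl group.

Both levels are run on one set of geometries, from B3LYP-D3(BJ)/def2-SVP; by reaction energy is meant the difference between the reactant and the product, each at its lowest located minimum; all energies are electronic energies in the gas phase. At B3LYP-D3(BJ)/def2-SVP this step's reaction energy is -13.5 kcal/mol; at ωB97M-V/def2-TZVP it is -14.5 kcal/mol: a shift of -1.0 kcal/mol. Among the 344 steps counted for this class, the median shift is -1.3 kcal/mol and eight of ten fall between -1.9 kcal/mol and -0.8 kcal/mol; among those counted, this step lies inside that span. As to a further step of the class, take 1.3 kcal/mol off its reaction energy at B3LYP-D3(BJ)/def2-SVP to estimate the one at ωB97M-V/def2-TZVP, allowing 0.6 kcal/mol, that span's farthest reach from its median; the margin tells how well the one level can stand in for the other in this class, not how accurate either is. For this step the rule yields -13.5 kcal/mol less 1.3 kcal/mol, that is -14.8 kcal/mol; at ωB97M-V/def2-TZVP the calculation gives -14.5 kcal/mol, a gap of 0.3 kcal/mol, inside the margin.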